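In the azide `CC(C)[N:6]=[N+:8]=[N-:3]` the three nitrogens form a chain with N8 in the middle; N6 at one end carries an isopropyl group, and N3 at the other end carries no substituent. In the alkyne `[CH:7]#[C:4]COC` the triple bond joins C4 and C7: C4 carries a methoxymethyl group, and C7 carries one hydrogen. The whole change, as drawn, is `CC(C)[N:6]=[N+:8]=[N-:3].COC[C:4]#[CH:7]>>COC[c:4]1[n:6](C(C)C)[n:8][n:3][cH:7]1`. As drawn, from left to right, this step is a 1,3-dipolar cycloaddition of an azide to an alkyne.

Two bonds form, N6-C4 and N3-C7. The nitrogen with the isopropyl group thus ends up bonded to the carbon with the methoxymethyl group, and the carbon with the hydrogen ends up bonded to the unsubstituted terminal nitrogen. The drawn product has a ring of five atoms, three nitrogens and two carbons, with the two substituents on neighbouring ring atoms. N8 forms no new bond and stands in the ring between N6 and N3. C4 and C7 stay bonded to each other, and C7 keeps its hydrogen. The drawing marks no bond as broken outright: all atoms of both partners stand in the one product. What the structures leave open is the energy along the way.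

Energies and bond orders now enter. The setting, unless another is named: electronic energy, B3LYP-D3(BJ)/def2-SVP, the gas phase, with a barrier measured from the complex of the two partners. Bond orders are Wiberg bond orders in the IAO basis.

The pairs to watch are N6 with C4 and N3 with C7. In the calculation, the point at 25% of the stretch of the path in which the bonds change has an electronic energy at B3LYP-D3(BJ)/def2-SVP in the gas phase of 17.4 kcal/mol above the complex of the two partners, with 2.26 Å for N6-C4 (bond order 0.20), 2.23 Å for N3-C7 (0.24).

How high does the path go? The computed climb comes out as a barrier of 17.8 kcal/mol in electronic energy above the complex of the two partners at B3LYP-D3(BJ)/def2-SVP in the gas phase. Beside it stands a barrier of 22.2 kcal/mol in electronic energy above the complex of the two partners at ωB97M-V/def2-TZVP//B3LYP-D3(BJ)/def2-SVP in the gas phase.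

Where does the transition state lie? 31% of the stretch of the path in which the bonds change lies before the transition state. Early or late is judged here by the bond orders: on average the two forming bonds have come 22% of their way at the transition state (early under 40%, late over 60%), which makes it early; the place on the way, in per cent of the stretch, is a second measure. The path runs in one stage.

The same pairs, N6 with C4 and N3 with C7, come up once more. On the computed path, the point at 75% of the stretch of the path in which the bonds change has an electronic energy at B3LYP-D3(BJ)/def2-SVP in the gas phase of 22.2 kcal/mol below the complex of the two partners, with 1.76 Å for N6-C4 (bond order 0.87), 1.58 Å for N3-C7 (1.05). The point at 75% of that stretch is not the path's end: its energy stands 48.2 kcal/mol above the minimum at the product end of the path. The calculation gives a -70.4 kcal/mol reaction energy in electronic energy between the minima at the two ends of the path at B3LYP-D3(BJ)/def2-SVP in the gas phase.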